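`[CoH:1]<-1(<-[C-:4]#[O+])(<-[P:2](c2ccccc2)(c2ccccc2)c2ccccc2)(<-[C-]#[O+])<-[CH:3]([C@@]2([C@H](O)[C@@H]([C@H](O2)CO)O)c2n3c(cc2)c(N)ncn3)=[CH2:5]1`

Start with what stays the same on both sides of the step: the sugar ring with its hydroxyl groups and hydroxymethyl arm, the fused nitrogen-rich base on the quaternary ring carbon, and the phenyl rings on P2. Here is the step you are reading. `[CoH:1]<-1(<-[C-:4]#[O+])(<-[P:2](c2ccccc2)(c2ccccc2)c2ccccc2)(<-[C-]#[O+])<-[CH:3]([C@@]2([C@H](O)[C@@H]([C@H](O2)CO)O)c2n3c(cc2)c(N)ncn3)=[CH2:5]1>>[Co:1]([CH2:5][CH2:3][C@]1(O[C@@H]([C@@H](O)[C@H]1O)CO)c1ccc2c(ncnn12)N)(<-[C-]#[O+])(<-[C-:4]#[O+])<-[P:2](c1ccccc1)(c1ccccc1)c1ccccc1`. Arrows in the drawing mark atoms through which ligands lend electrons to the metal, and neighbouring carbons with arrows are held side-on as one unit. What sits on the metal? The ligands of Co1 at the start include triphenylphosphine and two carbon monoxide ligands. Beside them you find H1, bonded directly to Co1, and the alkene C3-C5, whose carbon C3 carries the sugar and whose carbon C5 ends in hydrogens. What happens to H1? What happens here is a hydride shift from cobalt to the inner carbon of a bound alkene. C3-H1 forms while Co1-H1 and Co1-C3 turn into an agostic contact. The drawing omits it, but at the end H1 and C3 are still held by Co1, an agostic contact. How is the start arranged? The alkene starts lined up with the bond from Co1 to H1. On Co1, P2 starts opposite H1, and at the end it still stands opposite H1. All three points were computed as singlets. OrbMol v2 (a neural network potential) yielded both energies and geometries; OrbMol v2 imitates ωB97M-V/def2-TZVPD, and a small network taught at this level on like steps corrected geometries and energies alike. The electronic energies hold no zero-point energy, while a hydrogen moves in this step.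

The forecaster was given the structures, the type of step, the method and a remark on the start, but no number. The forecaster saw a crowded, electron-saturated metal and reasoned that little reorganisation was needed: H1 had only to slide onto C3 while C5 stayed on cobalt and became a sigma-bonded carbon. It judged that the phosphine, a strong donor, weakened and polarised Co1-H1 somewhat while strengthening back-donation to the alkene, and it expected these effects to partly cancel and leave a low barrier. It reasoned that the bulky quaternary sugar carbon on C3 hindered the approach of H1 slightly, but that the shift moved this large group away from the metal, which it judged a help to the end. It expected little from the base and the sugar oxygens beyond weak contacts. It reasoned that the new carbon-hydrogen bond and the cobalt-alkyl bond roughly paid for what was lost, and that relief of crowding tipped the balance mildly downhill. It expected a fairly early saddle point with an agostic look, with Co1-H1 stretched only modestly and the distance from C3 to H1 still long.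

Now turn to what the calculation found. Energies are gas-phase electronic energy, counted from the first minimum. The step from the start crosses a 1.2 kcal/mol barrier. The barrier belongs to a single starting conformer. The forecast of 8.0 kcal/mol for the barrier proved 6.8 kcal/mol too high. The end lies 2.8 kcal/mol below the start, which leaves 4.0 kcal/mol for the reverse step. The guess for the end minus the start, -4.0 kcal/mol, proved 1.2 kcal/mol too low. One barrier of the step, forward or back, lies near the error of the method.

How far along is H1 at the saddle point? C3-H1 passes from 1.67 Å at the saddle point to 1.23 Å after the step. The forecast of 1.70 Å for C3-H1 in the transition structure came out 0.03 Å too long. And its hold on cobalt? At the transition state Co1-H1 reads 1.49 Å; it is 1.47 Å before the step and 1.65 Å after the step. For Co1-H1 at the saddle point the forecast was 1.54 Å, 0.05 Å too long. What about the metal and C3? Co1-C3 comes to 2.13 Å in the transition structure, against 2.19 Å before the step and 2.15 Å after the step. The alkene carbons come next: C3-C5 is 1.37 Å before the step, 1.40 Å at the transition state and 1.47 Å after the step, and at the saddle point Co1-C5 is 2.09 Å, after the step 1.98 Å. Then the ligands: at the transition state Co1-P2 comes to 2.17 Å; it is 2.19 Å before the step and 2.13 Å after the step, and at the transition state Co1-C4 stands at 1.78 Å; it is 1.76 Å before the step and 1.81 Å after the step. Finally, the angle C5-Co1-H1 is 90° at the transition state. Keep the limits in view too: forms with the ligands rearranged were not computed, and no other reactive group of the molecule was tested. Which carbon ends on cobalt was set by the drawing and not found by the calculation.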